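What could be seen before any number existed? Two drawn molecules and the list of bonds that change, nothing else. Partner A is `N#CC[N:2]=[N+:3]=[N-:4]`, which bears N2, N3 and N4, and partner B is `[CH:7]#[C:6]OC`, which bears C6 and C7. Taken as a whole the step is `N#CC[N:2]=[N+:3]=[N-:4].CO[C:6]#[CH:7]>>CO[c:6]1[n:2](CC#N)[n:3][n:4][cH:7]1`. N2 carries the cyanomethyl group and N4 is the open end of the chain of three nitrogens. C6 carries the methoxy group and C7 carries only hydrogen. N2-C6 forms and N4-C7 forms, so a ring closes in the product `COc1cnnn1CC#N`. What could not be seen was any energy, any distance at the saddle point, or any bond order.

From that much the forecaster reasoned as follows. It thought that the barrier would be set by the cost of bending two linear partners and by the quality of the orbital pairing between their ends. The forecaster judged the methoxy group to push donor character onto C7 and to leave C6 as the accepting end. The forecaster mistook N2 for the accepting end of the nitrogen chain and N4 for its donor end, when in an azide the substituted nitrogen is the donor end and the terminal nitrogen the accepting one. From that mistaken premise the forecaster concluded that the pairing asked for would join donor to donor and acceptor to acceptor, so it expected no electronic help and a barrier on the high side for this kind of ring closure. For the geometry, the forecaster expected both new contacts to be still distant from bonding length. It expected the open ends N4 and C7 to approach the closer of the two, and it expected N2 and C6 to stay somewhat further apart. On the place of the saddle point, the forecaster argued that a high barrier in an energy-releasing step should put the geometry near the midpoint, so it guessed a central transition state.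

What has to be known to begin with? Whether there is a true saddle point at all, and what shape it has. The optimised structure has the reacting atoms in a ring of five atoms, and its vibrational analysis shows a single imaginary frequency of 423i cm-1. How far apart are the atoms on the substituted side? The calculation places N2-C6 at 2.14 Å at the transition state. On this distance, the forecast of 2.25 Å for N2-C6 is 0.11 Å longer than the calculated value and counts as a hit. And the contact between the open ends? The same structure has N4-C7 at 2.30 Å. The forecast of 2.15 Å for N4-C7 is 0.15 Å shorter than the calculated value and counts as a hit. But the guess that N4-C7 would be the closer contact does not hold: N2-C6 is the shorter. For scale, the ring once closed shows N2-C6 at 1.36 Å at the product end of the path and N4-C7 at 1.37 Å.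

Distances alone do not say how much bonding there is, so a second measure is needed, and its meaning has to be fixed: bond orders are Wiberg bond orders in the IAO basis and charges are IAO charges, at B3LYP-D3(BJ)/def2-SVP. By that measure the bond order of N2-C6 at the transition state, 0.26, and that of N4-C7, 0.26, are about the same. What of the bonds that were there from the start? In the nitrogen chain the analysis finds a bond order of 1.42 for N2-N3 at the transition state and a bond order of 2.19 for N3-N4, and between the two carbons a bond order of 2.47 for C6-C7.

How high is the climb? A convention must come ahead of any energy: unless something else is named, an energy here is an electronic energy at ωB97M-V/def2-TZVP on geometries from B3LYP-D3(BJ)/def2-SVP in the gas phase, and a barrier is counted from the complex of the two partners. One part of the question is what it costs to bend each partner, and here the electronic distortion energy of partner A at B3LYP-D3(BJ)/def2-SVP in the gas phase, 16.9 kcal/mol, is larger than that of partner B, 7.6 kcal/mol. Against that cost stands an electronic interaction energy of -13.2 kcal/mol between the two distorted partners at the transition state at B3LYP-D3(BJ)/def2-SVP in the gas phase. The same saddle point corresponds to an 11.4 kcal/mol barrier in electronic energy above the separated molecules at B3LYP-D3(BJ)/def2-SVP in the gas phase. The computed climb is a 21.4 kcal/mol barrier in electronic energy above the complex of the two partners at ωB97M-V/def2-TZVP//B3LYP-D3(BJ)/def2-SVP in the gas phase. As to the height, the blind forecast of 28.0 kcal/mol for the barrier in electronic energy above the complex of the two partners at ωB97M-V/def2-TZVP//B3LYP-D3(BJ)/def2-SVP in the gas phase lies 6.6 kcal/mol over the calculated value. Beyond the saddle point the path ends with a reaction energy of -76.2 kcal/mol in electronic energy between the minima at the two ends of the path at ωB97M-V/def2-TZVP//B3LYP-D3(BJ)/def2-SVP in the gas phase.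

One question remains: where along the change does the saddle point stand? Expressed as progress, on average the two forming bonds stand at 20% of their change in bond order at the transition state. Regarding its place, the blind forecast that the transition state would be central does not hold: the saddle point is early.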